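Student: Which bonds change in this acyl azide, and how high is its barrier?

Tutor: Let us read the groups around the reacting atoms straight off the drawing, `CC[CH2:4][C:9](=O)[N:2]=[N+:6]=[N-:3]>>CC[CH2:4][N:2]=[C:9]=O.[N:6]#[N:3]`. As drawn, from left to right, this step is a Curtius rearrangement.

On the left stands one molecule, `CC[CH2:4][C:9](=O)[N:2]=[N+:6]=[N-:3]`. Its carbonyl carbon C9 has three neighbours: a doubly bonded oxygen, the methylene carbon C4 and the nitrogen N2. C4 is the end of a straight chain of three carbons; besides C9 it bears two hydrogens and an ethyl group. N2 is the inner end of an azide group, a chain of three nitrogens, N2, N6 and N3. N2 carries no hydrogen and no formal charge as drawn. N6, in the middle, carries the formal plus charge, and the terminal N3 carries the formal minus charge. The carbonyl oxygen stays on C9 on both sides of the arrow, and the ethyl group keeps its bonds as well.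

Now take the changes, all of them in the same step. C4-C9 breaks, and N2-N6 breaks. C4-N2 forms, a new bond that hands the propyl chain from the carbonyl carbon to the nitrogen. C9-N2 rises to a double bond, and N6-N3 rises to a triple bond. The right side holds two molecules. N6 and N3 leave as neutral dinitrogen, `N#N`. The rest is the isocyanate `CC[CH2:4][N:2]=[C:9]=O`, in which C9 now bears two double bonds, one to N2 and one to oxygen, and N2 bears C4.

Barriers from the reactant at its lowest located minimum, in electronic energy, in the gas phase, on geometries optimised at B3LYP-D3(BJ)/def2-SVP. This step's barrier reads 35.9 kcal/mol at B3LYP/def2-SVP and 36.4 kcal/mol at B3LYP-D3(BJ)/def2-SVP, a move by +0.5 kcal/mol. For that change the class's median is +0.3 kcal/mol over 203 steps computed alike; eight of ten lie between -0.2 kcal/mol and +0.6 kcal/mol; this step lies inside that span. The class's median move, +0.3 kcal/mol, is small: what counts on a next step of this class computed alike is the allowance: the barrier at B3LYP/def2-SVP with the median added came within 0.5 kcal/mol of the barrier at B3LYP-D3(BJ)/def2-SVP in eight of ten or more of these steps. For this step too the sum came within the allowance: 36.2 kcal/mol, 0.2 kcal/mol from its barrier at B3LYP-D3(BJ)/def2-SVP. B3LYP-D3(BJ)/def2-SVP puts this step's barrier too high: on the same geometries ωB97M-V/def2-TZVP gives 27.7 kcal/mol.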